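Methyl groups, a trifluoroacetyl group and an ester group sit on or next to the reacting atoms of `C/[N:4]=[N+:8](\C)[N-:5]C(=O)C(F)(F)F.COC(=O)[CH:3]=[CH2:7]>>COC(=O)[C@@H:3]1[N:4](C)[N:8](C)[N:5](C(=O)C(F)(F)F)[CH2:7]1`. The step drawn here, read from left to right, is a 1,3-dipolar cycloaddition of an azimine to an alkene.

What does each molecule bring to the step? The azimine `C/[N:4]=[N+:8](\C)[N-:5]C(=O)C(F)(F)F` is an open chain of three nitrogen atoms. N4, at one end, bears a methyl group and is drawn with a double bond to N8. N8, the central atom, bears another methyl group and the formal positive charge. N5, at the other end, bears the formal negative charge and the trifluoroacetyl group, attached through its carbonyl carbon. The alkene `COC(=O)[CH:3]=[CH2:7]` has one substituted carbon and one unsubstituted carbon: C3 bears the methyl ester group and one hydrogen, and C7 is the methylene end.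

Which bonds change, and between which atoms? Two bonds form. N4-C3 forms between the methyl-bearing end of the nitrogen chain and the ester-bearing carbon. N5-C7 forms between the acylated end of the chain and the methylene end of the alkene. In the same step N4-N8 drops to a single bond, and C3-C7 drops to a single bond.

What is new in the product? `COC(=O)[C@H:3]1[CH2:7][N:5](C(=O)C(F)(F)F)[N:8](C)[N:4]1C` holds a new five-membered ring of three nitrogen atoms and two carbon atoms. C3 is now a stereocentre, and the formal charges on N8 and N5 are gone.

What shape does the saddle point have? The transition state of this step is endo, with the ester carbonyl group s-cis to the reacting C3-C7 double bond.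

The geometries come from B3LYP-D3(BJ)/def2-SVP; the barriers, electronic energies in the gas phase, count from the complex of the two partners. At B3LYP-D3(BJ)/def2-SVP the saddle point lies 3.3 kcal/mol below the separated molecules and above the complex to which they first bind, 12.4 kcal/mol below them: the barriers here count from that complex. One caution: in a basis of this size each partner borrows the other's basis functions once the two are close, which lowers the complex and the transition state by a few kcal/mol against the separated molecules (basis-set superposition). This step's barrier is 9.1 kcal/mol at B3LYP-D3(BJ)/def2-SVP and 14.1 kcal/mol at ωB97M-V/def2-TZVP: it moves by +5.0 kcal/mol. For that change the class's median is +4.7 kcal/mol over 186 steps computed alike; eight of ten lie between +2.8 kcal/mol and +6.3 kcal/mol; this step lies inside that span. A next step of this class computed alike: its barrier at B3LYP-D3(BJ)/def2-SVP plus the class's median, give or take 1.9 kcal/mol, is what to expect at ωB97M-V/def2-TZVP: it held in eight of ten or more of these steps. On this step itself 9.1 kcal/mol with the median added gives 13.8 kcal/mol, 0.3 kcal/mol from the 14.1 kcal/mol at ωB97M-V/def2-TZVP: within that allowance; with nothing added the two barriers lie 5.0 kcal/mol apart; this step is itself among the 186 steps counted.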